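`N#Cc1cccc([C:6]2=[CH:7][CH2:4][CH2:9]2)c1>>N#Cc1cccc([C:6]([CH:7]=[CH2:4])=[CH2:9])c1`

`Clc1ccccc1[C:6]1=[CH:7][CH2:4][CH2:9]1>>Clc1ccccc1[C:6]([CH:7]=[CH2:4])=[CH2:9]`

The two reactions drawn here belong to one class: read from left to right, each is an electrocyclic ring opening of a cyclobutene.

The single change lies on the benzene ring: the 3-cyanophenyl member carries a cyano group there, and the 2-chlorophenyl member carries a chlorine atom. Each reactant is a cyclobutene, with a four-membered carbon ring that holds one double bond. In both members, C6 is double-bonded to C7, C7 is joined to the methylene carbon C4, C4 to the methylene carbon C9, and C9 back to C6. C4-C9 breaks, and the ring opens there. C4-C7 rises to a double bond, C6-C9 rises to a double bond, and C7-C6 drops to a single bond. The aryl group stands directly on C6, one of the reacting atoms. In the 3-cyanophenyl member, one ring carbon lies between the carbon bonded to C6 and the carbon that bears the cyano group. In the 2-chlorophenyl member, the chlorine stands on the ring carbon right next to the carbon bonded to C6. Each product is an open-chain diene with the carbon chain C9, C6, C7, C4, in which C9 and C4 are terminal methylene carbons and C6 bears the aryl group.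

One set of geometries, from B3LYP-D3(BJ)/def2-SVP, serves both kinds of energy, and the harmonic frequencies come from there too; either member's barrier starts from the reactant at its lowest located minimum; gaps of 1.0 kcal/mol or less are left uncalled; the barriers are told at B3LYP-D3(BJ)/def2-SVP, in the gas phase, all of them; a zero-point-corrected energy holds the electronic energy and the zero-point energy of the harmonic vibrations.

For the 3-cyanophenyl member the barrier in electronic energy is 35.4 kcal/mol, for the 2-chlorophenyl member it is 36.6 kcal/mol, a gap of 1.2 kcal/mol with the 3-cyanophenyl member as the lower.

In the zero-point-corrected energy, the 3-cyanophenyl member has a barrier of 33.6 kcal/mol and the 2-chlorophenyl member one of 34.7 kcal/mol: the 3-cyanophenyl member has the lower one, by 1.1 kcal/mol.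

The 3-cyanophenyl member's barrier moves by -1.8 kcal/mol from electronic energy to the zero-point-corrected energy, the 2-chlorophenyl member's by -1.9 kcal/mol; the gap between the two, counted as the 2-chlorophenyl member's barrier less the 3-cyanophenyl member's, changes from +1.2 kcal/mol to +1.1 kcal/mol, by 0.1 kcal/mol.

Over 177 counted pairs, made of 120 reactions of this class, the median size of a barrier's move is 1.8 kcal/mol, that of a gap's move 0.1 kcal/mol; 0.3 kcal/mol or less holds for eight of ten gaps; where the gap is called in electronic energy, in 110 pairs, the order holds in the zero-point-corrected energy in 109, turns in none and is too close to call in 1; this pair is one of those counted.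

Where a further pair of the class comes in, what the gap is in electronic energy serves as the estimate in the zero-point-corrected energy, and 0.3 kcal/mol is what eight of ten keep within; a barrier by itself moves by 1.8 kcal/mol in the median, at least twice as far as a gap (0.1 kcal/mol); the 0.3 kcal/mol comes from the spread of the gaps' moves and holds nothing of the error of the harmonic treatment.

This pair's gap moves by 0.1 kcal/mol, within the 0.3 kcal/mol that eight of ten keep; the order of the two holds, with the 3-cyanophenyl member the lower in electronic energy as in the zero-point-corrected energy.

How often such an estimate holds was counted on some computed cases of the class; for further cases it may hold less often.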